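`COC(=O)OC[C@:9]1([F:2])[N:6]=[N:1]1`

Two bonds have to break here, C9-N6 and C9-N1, and you can read them off the reaction as drawn: `COC(=O)OC[C@:9]1([F:2])[N:6]=[N:1]1>>COC(=O)OC[C:9][F:2].[N:6]#[N:1]`. The step drawn here, read from left to right, is a loss of dinitrogen from a diazirine to a carbene. What is the molecule on the left? It is `COC(=O)OC[C:9]1([F:2])[N:6]=[N:1]1`, a three-membered ring of one carbon and two nitrogen atoms, with a double bond between the two nitrogens. The ring carbon is C9, the nitrogens are N6 and N1, and a single bond ties C9 to each of them. What else sits on C9? A fluorine atom, F2, and a methylene group whose oxygen leads into a methyl carbonate. And what stands on the right? Two separate molecules. One is the carbene `COC(=O)OC[C:9][F:2]`, in which C9 is a divalent carbon and the ring is gone. The other is dinitrogen, `[N:6]#[N:1]`, made of N6 and N1. Is any bond new on the product side? Between atoms that were unbonded on the left, none appears. N6-N1 is already present in the ring and rises to a triple bond. Every atom on both sides is drawn with zero formal charge. Energies, geometries and harmonic frequencies alike come from B3LYP-D3(BJ)/def2-SVP, gas phase; the two reaction energies told here are taken between the separate, relaxed molecules of the two sides, as the product side's energy less the reactant side's; in this class one molecule becomes two. This step's reaction energy: 11.8 kcal/mol in electronic energy, 7.5 kcal/mol with zero-point energy; the correction is -4.3 kcal/mol. Every vibration keeps some energy even at absolute zero, its zero-point energy; where one molecule splits, some of its vibrations turn into translation and rotation of the two parts, which takes from the product side's zero-point energy. Over 8,144 computed steps of every class in which one molecule becomes two (up to 24 non-hydrogen atoms), the corrections have their median at -3.8 kcal/mol; -5.0 kcal/mol to -2.4 kcal/mol holds four in five; where no class is known, take 3.8 kcal/mol off the electronic reaction energy and keep a margin of 1.4 kcal/mol. In this class by itself 107 steps are counted: a median correction of -4.1 kcal/mol, with four in five from -4.4 kcal/mol to -3.2 kcal/mol; the step told here stands inside that range. To estimate the reaction energy with zero-point energy of a further step of this class, take 4.1 kcal/mol off its electronic reaction energy and allow 0.9 kcal/mol, that range's farthest reach from its median; the margins told here describe the correction's spread, not the reaction energy's accuracy. Worked on this step, the rule by the count of molecules gives 8.0 kcal/mol; computed: 7.5 kcal/mol; 0.5 kcal/mol apart, inside the count's margin of 1.4 kcal/mol. The class's rule, worked likewise: 11.8 kcal/mol less 4.1 kcal/mol gives 7.7 kcal/mol, 0.2 kcal/mol from the computed 7.5 kcal/mol, inside the class's margin of 0.9 kcal/mol; the nearer estimate is the class's. On the same geometries the more reliable ωB97M-V/def2-TZVP gives this step an electronic reaction energy of +5.4 kcal/mol.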